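The anion `[O:5]=[C:4]([O-:1])[c:9]1[n:10][o:2][c:7]2ccc(C(=O)C(F)(F)F)cc12` consists of a benzene ring fused to a five-membered ring. The carboxylate group, with C4 bonded to O1 and O5, stands on C9, and the formal negative charge is drawn on O1. In the five-membered ring C9 is bonded to N10, N10 is bonded to O2, and O2 is bonded to the benzene carbon C7. A trifluoroacetyl group stands on the benzene carbon across the ring from C7, and none of its bonds changes in the drawing.

The reaction as drawn is `O=C(c1cc[c:7]2c(c1)[c:9]([C:4](=[O:5])[O-:1])[n:10][o:2]2)C(F)(F)F>>[O:5]=[C:4]=[O:1].O=C(c1cc[c:7]([O-:2])c([C:9]#[N:10])c1)C(F)(F)F`. As drawn, from left to right, this step is a Kemp decarboxylation, in which a 1,2-benzisoxazole-3-carboxylate loses carbon dioxide as the N-O bond breaks, drawn as one step.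

Comparing the two sides of the drawing, C4-C9 and N10-O2 are the bonds that break. C4 leaves with O1 and O5 as carbon dioxide, with C4-O1 going from a single to a double bond. C9 and N10 remain on the benzene ring as a cyano group, and C9-N10, which lies between the two breaking bonds, is drawn as a triple bond in the product. O2 stays on C7 and carries the formal negative charge there. The five-membered ring is gone. The drawing leaves open the course of the energy and the timing of the two breaking bonds.

Here the level is B3LYP-D3(BJ)/ma-def2-SVP (with p functions on hydrogen) in a conductor-like polarizable continuum model of acetonitrile, energies are told in electronic energy and a barrier is measured from the minimum at the reactant end of the path, save where something else is named; the geometries were optimised in that medium too. By bond order is meant the Wiberg bond order in the IAO basis.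

The bonds to look at along the path are C4-C9 and N10-O2. 5% of the way along the stretch of the path in which the bonds change, the electronic energy at B3LYP-D3(BJ)/ma-def2-SVP (with p functions on hydrogen) in a conductor-like polarizable continuum model of acetonitrile lies 4.3 kcal/mol above the minimum at the reactant end of the path; C4-C9 measures 1.56 Å (bond order 0.86), N10-O2 measures 1.52 Å (0.93).

Where does the transition state lie? 50% of the stretch of the path in which the bonds change lies before the transition state. And in terms of the two breaking bonds? Early or late is judged here by the bond orders: on average the two breaking bonds have come 51% of their way at the transition state (early under 40%, late over 60%), which makes it central; the place on the way, in per cent of the stretch, is a second measure.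

How high is that transition state? The computed climb to it is a barrier of 15.9 kcal/mol in electronic energy above the minimum at the reactant end of the path at B3LYP-D3(BJ)/ma-def2-SVP (with p functions on hydrogen) in a conductor-like polarizable continuum model of acetonitrile. Right beside it stands a barrier of 24.3 kcal/mol in electronic energy above the minimum at the reactant end of the path at ωB97M-V/def2-TZVP//B3LYP-D3(BJ)/ma-def2-SVP (with p functions on hydrogen) in a conductor-like polarizable continuum model of acetonitrile.

The path has a single stage. Within that stage, do C4-C9 and N10-O2 change together, or one after the other? Along the path N10-O2 changes before C4-C9. How far along the stretch does each bond reach the midpoint of its change? N10-O2 has made half of its change by 41% of the stretch of the path in which the bonds change, and C4-C9 has made half of its change by 58% of that stretch. And which of the two has come further at the transition state? At the transition state, C4-C9 is less advanced than N10-O2.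

Beyond the transition state, the bonds to look at are again C4-C9 and N10-O2. 95% of the way along the stretch of the path in which the bonds change, the electronic energy at B3LYP-D3(BJ)/ma-def2-SVP (with p functions on hydrogen) in a conductor-like polarizable continuum model of acetonitrile lies 0.8 kcal/mol below the minimum at the reactant end of the path; C4-C9 measures 2.23 Å (bond order 0.09), N10-O2 measures 2.45 Å (0.04).

From the point at 95% of that stretch the energy has 31.1 kcal/mol yet to fall to the minimum at the product end of the path. For the whole step the calculation gives a -31.9 kcal/mol reaction energy in electronic energy between the minima at the two ends of the path at B3LYP-D3(BJ)/ma-def2-SVP (with p functions on hydrogen) in a conductor-like polarizable continuum model of acetonitrile.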